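How high is the barrier in `CC(=O)/[CH:8]=[N+:5](\C)[CH2-:4].C/[CH:7]=[CH:6]\[N+](=O)[O-]>>CC(=O)[C@@H:8]1[N:5](C)[CH2:4][C@H:7](C)[C@@H:6]1[N+](=O)[O-]`, and how far have the new bonds come at its transition state?

On seeing these structures, the forecaster reasoned that the acetyl group on C8 would leave the electron density mainly on the unsubstituted end, C4, which is probably mistaken, since that group stabilises the negative charge at C8, as in an enolate.

The step drawn here, read from left to right, is a 1,3-dipolar cycloaddition of an azomethine ylide to an alkene.

Partner A is `[CH2-:4]/[N+:5](C)=[CH:8]/C(C)=O`, which bears C4, N5 and C8, and partner B is `C/[CH:7]=[CH:6]\[N+](=O)[O-]`, which bears C6 and C7.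

Let us read the drawing slowly. In partner A the chain runs from the methylene end C4 through N5, which carries a methyl group and a formal positive charge, to C8, which carries the acetyl group. As drawn, C4 has the formal negative charge. In partner B, C6 carries the nitro group and C7 carries a methyl group, and a double bond joins the two. Two bonds form, C8-C6 and C4-C7. C6-C7 and N5-C8 drop to single bonds. The drawn product `CC(=O)[C@H]1[C@@H]([N+](=O)[O-])[C@@H](C)CN1C` holds a five-membered ring with one nitrogen atom in it, and the acetyl, nitro and methyl groups stay on as substituents.

With that drawing in hand, the forecaster reasoned that the nitro group should make C7 the better acceptor and C6 the poorer one. On the forecaster's premise about C4, the natural pairing would then be C4 with C7, so C4-C7 should be the shorter bond at the transition state. It expected C8-C6 to stay considerably longer as a bond between two substituted carbons. The forecaster argued that a reactive ylide and a strongly activated partner should meet over a low barrier. The methyl group on C7 would raise it a bit. The forecaster concluded that the transition state would be early, with C8-C6 still long and the pi systems largely intact.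

What does the calculation say about the endo transition state, in which the acetyl carbonyl group is s-cis to the N5-C8 double bond? The saddle point has a single imaginary frequency of 255i cm-1, and the path has a single stage.

Start with the bond at the methylene end. The optimised structure has a C4-C7 distance of 2.27 Å at the transition state. The forecast of 2.20 Å for C4-C7 came out 0.07 Å too short, which counts as a hit.

Turn now to the other new bond, at the acetyl end. Here the saddle point shows a C8-C6 distance of 2.68 Å. The forecast of 2.90 Å for C8-C6 came out 0.22 Å too long. In the finished ring the calculation has a C8-C6 distance of 1.56 Å at the product end of the path and a C4-C7 distance of 1.56 Å.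

How far have these bonds come in electronic terms? For that we need a definition: the charges are IAO charges and the bond orders are of Wiberg's kind, in the IAO basis, at B3LYP-D3(BJ)/def2-SVP. The two forming bonds reach a bond order of 0.32 for C4-C7 at the transition state and a bond order of 0.14 for C8-C6. Among the older bonds, the saddle point has a bond order of 1.53 for C6-C7 and a bond order of 1.35 for C4-N5. C4-C7 has covered 28% of the way to its product bond order, and C8-C6 has covered 11% of the way to its product bond order. On average the two forming bonds stand at 20% of their change in bond order. Of the stretching of the two forming bonds in the imaginary mode, C4-C7 makes up 89%.

Where on the path does that place the saddle point? The blind forecast that the transition state would be early holds: this is an early transition state.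

What passes between the partners at this point? Partner A has given up 0.22 e of charge at the transition state, and partner B has taken up 0.22 e of charge at the transition state.

Now the frontier orbitals of the two partners. Partner A has the HOMO of partner A at -5.2 eV at B3LYP-D3(BJ)/def2-SVP, and partner B has the LUMO of partner B at -2.5 eV at B3LYP-D3(BJ)/def2-SVP. The gap from the HOMO of partner B to the LUMO of partner A at B3LYP-D3(BJ)/def2-SVP, 6.5 eV, is larger than the gap from the HOMO of partner A to the LUMO of partner B at B3LYP-D3(BJ)/def2-SVP, 2.7 eV.

That leaves the energies you asked about. Unless the sentence names something else, read every energy as electronic energy at ωB97M-V/def2-TZVP on geometries from B3LYP-D3(BJ)/def2-SVP in the gas phase and every barrier as measured from the separated molecules.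

Before the barrier itself, look at what the partners pay to change shape. The electronic distortion energy of partner A at B3LYP-D3(BJ)/def2-SVP in the gas phase, 6.2 kcal/mol, and that of partner B, 6.2 kcal/mol, are about the same. For the pair in that shape the calculation gives an electronic interaction energy of -19.8 kcal/mol between the two distorted partners at the transition state at B3LYP-D3(BJ)/def2-SVP in the gas phase. The whole step comes with a -61.6 kcal/mol reaction energy at ωB97M-V/def2-TZVP//B3LYP-D3(BJ)/def2-SVP in the gas phase, in electronic energy, between the separate, relaxed molecules of the two sides.

Now the climb itself. The saddle point has a barrier of 3.9 kcal/mol at ωB97M-V/def2-TZVP//B3LYP-D3(BJ)/def2-SVP in the gas phase, in electronic energy, above the complex of the two partners. The same saddle point has a barrier of -1.6 kcal/mol at ωB97M-V/def2-TZVP//B3LYP-D3(BJ)/def2-SVP in the gas phase, in electronic energy, above the separated molecules. The blind forecast of 9.0 kcal/mol for the barrier in electronic energy above the separated molecules at ωB97M-V/def2-TZVP//B3LYP-D3(BJ)/def2-SVP in the gas phase came out 10.6 kcal/mol too high.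

The minus sign means that the saddle point lies below the separated molecules, which first bind to a complex 5.5 kcal/mol below them.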